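In `CC[N:9]=[N+:5]=[N-:8]` an ethyl group sits on N9, N5 is the middle nitrogen and bears the formal positive charge, and N8 is the terminal nitrogen with the formal negative charge. In `CC/[CH:3]=[CH:4]/C=O` the double bond C4-C3 carries an ethyl group on C3 and the aldehyde group on C4.

Which bonds must change to reach `CC[N:9]1[N:5]=[N:8][C@@H:3](CC)[C@@H:4]1C=O`? N9-C4 forms and N8-C3 forms, and the product as drawn holds a ring of five atoms. C4-C3 drops to a single bond, and N9-N5 drops to a single bond as well. The nitrogen with the ethyl group thus ends up next to the carbon with the aldehyde group, and the terminal nitrogen next to the carbon with the ethyl group.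

What shape does the saddle point have? In the optimised structure the reacting atoms form a ring of five atoms, and the aldehyde's carbonyl group is s-trans to the reacting double bond C4-C3. The saddle point and the minima on both sides of it were all optimised at B3LYP-D3(BJ)/def2-SVP; every other level named below is a single point on those geometries.

How high is the barrier, and what does the reaction energy come to? A convention is needed before any energy is named: unless something else is named, an energy here is an electronic energy at B3LYP-D3(BJ)/def2-SVP in the gas phase, and a barrier is counted from the separated molecules. The geometry's own level yields a barrier of 12.6 kcal/mol in electronic energy above the separated molecules at B3LYP-D3(BJ)/def2-SVP in the gas phase. Beside it stands a reaction energy of -24.6 kcal/mol in electronic energy between the separate, relaxed molecules of the two sides at B3LYP-D3(BJ)/def2-SVP in the gas phase.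

What does the other level with the same basis set say? The single points give a barrier of 16.5 kcal/mol in electronic energy above the separated molecules at ωB97X-D/def2-SVP//B3LYP-D3(BJ)/def2-SVP in the gas phase, with a reaction energy of -32.1 kcal/mol in electronic energy between the separate, relaxed molecules of the two sides at ωB97X-D/def2-SVP//B3LYP-D3(BJ)/def2-SVP in the gas phase. As for the shift, going from B3LYP-D3(BJ)/def2-SVP to ωB97X-D/def2-SVP//B3LYP-D3(BJ)/def2-SVP, in electronic energy in the gas phase, raises the barrier, counted from the separated molecules, by 3.9 kcal/mol.

What comes out of the next level in turn? Here the calculation finds a barrier of 15.9 kcal/mol in electronic energy above the separated molecules at PBE0-D3(BJ)/def2-TZVP//B3LYP-D3(BJ)/def2-SVP in the gas phase. Against the starting level, going from B3LYP-D3(BJ)/def2-SVP to PBE0-D3(BJ)/def2-TZVP//B3LYP-D3(BJ)/def2-SVP, in electronic energy in the gas phase, raises the barrier, counted from the separated molecules, by 3.3 kcal/mol.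

Two levels remain, which share a functional and differ in basis set. For one of them the result is a barrier of 17.6 kcal/mol in electronic energy above the separated molecules at M06-2X/6-311+G(d,p)//B3LYP-D3(BJ)/def2-SVP in the gas phase, and going from B3LYP-D3(BJ)/def2-SVP to M06-2X/6-311+G(d,p)//B3LYP-D3(BJ)/def2-SVP, in electronic energy in the gas phase, raises the barrier, counted from the separated molecules, by 4.9 kcal/mol. For the other the same geometries carry a barrier of 21.0 kcal/mol in electronic energy above the separated molecules at M06-2X/def2-TZVP//B3LYP-D3(BJ)/def2-SVP in the gas phase. Going from B3LYP-D3(BJ)/def2-SVP to M06-2X/def2-TZVP//B3LYP-D3(BJ)/def2-SVP, in electronic energy in the gas phase, raises the barrier, counted from the separated molecules, by 8.4 kcal/mol.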